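Take the step with its atoms labelled: `C[C:6](O[C:4](C)=[C:3](C)C)=[O:2]>>C[C:6]12O[C:4]1(C)[C:3](C)(C)[O:2]2`. A carbon-carbon bond forms, a carbon-oxygen bond forms, a carbon-carbon double bond becomes a single bond and a carbon-oxygen double bond becomes a single bond: this step and the other members of its class, steps that start from one molecule, taken from a public data set and computed anew, share this pattern of bonds. Membership goes by the changing bonds and by which of them share an atom, not by what else the molecule bears; the largest member has 9 non-hydrogen atoms.

C6-C4 and C3-O2 are the two bonds that have to be made, and C4-C3 and C6-O2 are the two double bonds that each drop to a single bond. The starting material is an enol acetate, and it reacts alone, with no partner. C6 is the carbonyl carbon of the acetyl group: it bears a methyl group, the double-bonded O2 and the ester oxygen. That ester oxygen links C6 to C4, one end of a carbon-carbon double bond with four substituents on it. C4 carries a methyl group besides the ester oxygen, and C3, the other end, carries two methyl groups and no hydrogen. C6 and C4 stand one oxygen apart in the reactant.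

The product has no double bond left. New in it are a three-membered ring of C6, C4 and the former ester oxygen and a four-membered ring of C6, C4, C3 and O2, the two rings sharing the C6-C4 bond. C6 now bears its methyl group and two ring oxygens, and C3 holds both its methyl groups and O2.

Geometries from B3LYP-D3(BJ)/def2-SVP; on them electronic energies in the gas phase, barriers from the minimum at the reactant end of the path. This step's barrier is 77.5 kcal/mol at B3LYP-D3(BJ)/def2-SVP and 76.0 kcal/mol at ωB97M-V/def2-TZVP: it moves by -1.5 kcal/mol. For that change the class's median is -2.7 kcal/mol over 118 steps computed alike; eight of ten lie between -4.7 kcal/mol and -1.2 kcal/mol; this step lies inside that span. For a next step computed alike expect the barrier at ωB97M-V/def2-TZVP within 2.0 kcal/mol of its barrier at B3LYP-D3(BJ)/def2-SVP plus the class's median: the sum lay that near in eight of ten or more of the steps counted. Taken as it is, this step's barrier at B3LYP-D3(BJ)/def2-SVP misses the one at ωB97M-V/def2-TZVP by 1.5 kcal/mol; with the median added it reads 74.8 kcal/mol and misses by 1.2 kcal/mol: within the allowance. This step is one of the 118 steps counted.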